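In `CCC(=O)[C:1]1=[C:9](C(=O)OC)[C@H:8]2O[C@@H:5]1[CH:4]=[CH:2]2` one oxygen atom bridges C5 and C8. C5 is bonded to C1 and C4, and C8 to C9 and C2. C1 carries the ketone group with its ethyl chain, C9 carries the methyl ester group, and C1-C9 is drawn as a double bond. Another double bond, C2-C4, joins the two remaining ring carbons. The step as drawn is `CCC(=O)[C:1]1=[C:9](C(=O)OC)[C@H:8]2O[C@@H:5]1[CH:4]=[CH:2]2>>CCC(=O)[C:1]#[C:9]C(=O)OC.o1[cH:8][cH:2][cH:4][cH:5]1`. As drawn, from left to right, this step is a retro-Diels-Alder loss of an alkyne from a 7-oxanorbornadiene to a furan. Two bonds break, C8-C9 and C5-C1. C1-C9 rises to a triple bond in the alkyne, which keeps the ketone and ester groups on its two ends. In the ring that remains, C8-C2 and C4-C5 rise to double bonds and C2-C4 drops to a single bond, and the oxygen stays bonded to C8 and C5.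

The forecaster reasoned that two effects should pull against each other in the reaction energy. It argued that the product side should gain the furan ring and shed the bicyclic framework. It also argued that trading two sigma bonds for one extra pi bond in the alkyne should be costly. The forecaster concluded that the step should come out close to balanced, leaning uphill. For the barrier, the forecaster expected a concerted path on which partial recovery of the furan ring should keep the climb below ordinary sigma-bond cleavage.

For the energies, the level is ωB97M-V/def2-TZVP//B3LYP-D3(BJ)/def2-SVP in the gas phase and the energies are given in electronic energy, unless something else is named; a barrier is counted from the reactant at its lowest located minimum. The calculation finds a barrier in electronic energy above the reactant at its lowest located minimum at ωB97M-V/def2-TZVP//B3LYP-D3(BJ)/def2-SVP in the gas phase that comes to 40.6 kcal/mol. On the height of this climb, the blind forecast of 30.0 kcal/mol for the barrier in electronic energy above the reactant at its lowest located minimum at ωB97M-V/def2-TZVP//B3LYP-D3(BJ)/def2-SVP in the gas phase came out 10.6 kcal/mol too low. The count of the barrier has two starting points here. The second lies on the path itself, and from it the saddle point stands at a barrier in electronic energy above the minimum at the reactant end of the path at ωB97M-V/def2-TZVP//B3LYP-D3(BJ)/def2-SVP in the gas phase that comes to 39.9 kcal/mol.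

The choice of level is the next thing to vary, and the barrier in electronic energy above the reactant at its lowest located minimum in the gas phase, always with the saddle point and the minima on both sides as optimised at B3LYP-D3(BJ)/def2-SVP, comes to 34.7 kcal/mol at B3LYP-D3(BJ)/def2-SVP, 37.4 kcal/mol at M06-2X/6-311+G(d,p), 39.7 kcal/mol at M06-2X/6-31G(d), 38.2 kcal/mol at PBE0-D3(BJ)/def2-TZVP and 40.6 kcal/mol at ωB97M-V/def2-TZVP. Each of these can be read as a shift from the geometry's own level. Set against B3LYP-D3(BJ)/def2-SVP, M06-2X/6-311+G(d,p)//B3LYP-D3(BJ)/def2-SVP raises the barrier, counted from the reactant at its lowest located minimum, by 2.7 kcal/mol, both in electronic energy in the gas phase. In the same way, set against B3LYP-D3(BJ)/def2-SVP, M06-2X/6-31G(d)//B3LYP-D3(BJ)/def2-SVP raises the barrier, counted from the reactant at its lowest located minimum, by 4.9 kcal/mol, both in electronic energy in the gas phase. Likewise, set against B3LYP-D3(BJ)/def2-SVP, PBE0-D3(BJ)/def2-TZVP//B3LYP-D3(BJ)/def2-SVP raises the barrier, counted from the reactant at its lowest located minimum, by 3.5 kcal/mol, both in electronic energy in the gas phase.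

The path closes with a reaction energy in electronic energy between the minima at the two ends of the path at ωB97M-V/def2-TZVP//B3LYP-D3(BJ)/def2-SVP in the gas phase that comes to 19.2 kcal/mol. The computed path also shows a reaction energy in electronic energy between the minima at the two ends of the path at B3LYP-D3(BJ)/def2-SVP in the gas phase that comes to 15.5 kcal/mol. The products have a reaction energy in electronic energy between the separate, relaxed molecules of the two sides at ωB97M-V/def2-TZVP//B3LYP-D3(BJ)/def2-SVP in the gas phase that comes to 23.2 kcal/mol. The blind forecast of 6.0 kcal/mol for the reaction energy in electronic energy between the separate, relaxed molecules of the two sides at ωB97M-V/def2-TZVP//B3LYP-D3(BJ)/def2-SVP in the gas phase came out 17.2 kcal/mol too low.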